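In the reaction `C[C:9]#[N+:8][CH2-:6].O=[N+]([O-])c1ccc([C:1]#[CH:4])cc1>>C[C:9]1=[N:8][CH2:6][CH:4]=[C:1]1c1ccc([N+](=O)[O-])cc1`, two bonds have to be made, C9-C1 and C6-C4, and no pair of bonded atoms comes apart. The reactant shared by all five members is `C[C:9]#[N+:8][CH2-:6]`. Its C6 is a methylene end with a formal negative charge, N8 carries a formal positive charge, and C9, triply bonded to N8, bears a methyl group. The second reactant, here `O=[N+]([O-])c1ccc([C:1]#[CH:4])cc1`, brings the triple bond C1-C4, with a hydrogen on C4 and the varied group on C1. Each new bond joins one end of the unit C9, N8, C6 to one end of C1-C4, and in every member C1 pairs with C9 and C4 with C6. As drawn, C1-C4 and N8-C9 each drop to a double bond. The product `C[C:9]1=[N:8][CH2:6][CH:4]=[C:1]1c1ccc([N+](=O)[O-])cc1` holds a ring of five atoms. Its ring members are C1, C4, C6, N8 and C9, and the formal charges of the first reactant are gone from the drawing. The varied group ends on a ring carbon bonded to the carbon that bears the methyl group.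

What differs from member to member is the group on C1, and that group stands directly on a reacting atom in all five. Three members attach a six-membered ring to C1 through a ring carbon: the 4-nitrophenyl member `[CH:4]#[C:1]c1ccc([N+](=O)[O-])cc1`, the 4-fluorophenyl member `[CH:4]#[C:1]c1ccc(F)cc1` and the 2-pyridyl member `[CH:4]#[C:1]c1ccccn1`. In the 4-nitrophenyl and 4-fluorophenyl groups the substituent stands on the ring carbon opposite the one bonded to C1. In the 2-pyridyl group a ring nitrogen is bonded directly to the attachment carbon. The remaining two members carry no ring on C1. In the trimethylsilyl member `[CH:4]#[C:1][Si](C)(C)C` a silicon atom with three methyl groups is bonded to C1, and in the tert-butyl member `[CH:4]#[C:1]C(C)(C)C` a saturated carbon with three methyl groups takes that place. These two groups share their three methyl groups and differ in the element bonded to C1.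

Two questions are open. How high is the barrier for each member, and do the members with a ring on C1 stand apart from the other two? And which other quantity changes from member to member along with the barrier: the reaction energy, the progress of the new bonds, or the charge on a reacting carbon?

For the numbers that come, energies are given in electronic energy at ωB97M-V/def2-TZVP//B3LYP-D3(BJ)/def2-SVP in the gas phase and a barrier is counted from the separated molecules, unless something else is named. The climb to the transition state is taken up now. In rising order of the barrier in electronic energy above the separated molecules at ωB97M-V/def2-TZVP//B3LYP-D3(BJ)/def2-SVP in the gas phase: the 2-pyridyl member, 4.8 kcal/mol, and the 4-nitrophenyl member, 5.2 kcal/mol, and the trimethylsilyl member, 5.6 kcal/mol, about the same; the 4-fluorophenyl member, 7.4 kcal/mol; the tert-butyl member, 8.5 kcal/mol. Across the five members the calculation finds a range of 3.7 kcal/mol between the lowest and the highest value of the barrier in electronic energy above the separated molecules at ωB97M-V/def2-TZVP//B3LYP-D3(BJ)/def2-SVP in the gas phase in the series.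

Now the reaction energies. In rising order of the reaction energy in electronic energy between the separate, relaxed molecules of the two sides at ωB97M-V/def2-TZVP//B3LYP-D3(BJ)/def2-SVP in the gas phase: the 2-pyridyl member, -99.1 kcal/mol; the 4-nitrophenyl member, -96.6 kcal/mol, and the 4-fluorophenyl member, -95.9 kcal/mol, about the same; the tert-butyl member, -94.3 kcal/mol; the trimethylsilyl member, -89.9 kcal/mol. Does the reaction energy go along with the barrier here? Among the five members, in four of the six pairs that differ in both, the lower barrier in electronic energy above the separated molecules at ωB97M-V/def2-TZVP//B3LYP-D3(BJ)/def2-SVP in the gas phase goes with the lower reaction energy between the separate, relaxed molecules of the two sides, in the other two with the higher: the two do not go one way together; in one further pair the barrier differs though the reaction energy does not.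

Next come the two new bonds at the transition state. By bond order is meant the Wiberg bond order in the IAO basis, by charge the IAO charge, at B3LYP-D3(BJ)/def2-SVP. Where on the path does the saddle point lie? The transition state is early in all five members. And how far has each new bond come, member by member? C9-C1 has covered 12% of the way to its product bond order at the transition state of the 4-nitrophenyl member, and C6-C4 has covered 22% of the way to its product bond order. With silicon bonded to C1, C9-C1 has covered 17% of the way to its product bond order at the transition state of the trimethylsilyl member, and C6-C4 has covered 24% of the way to its product bond order. The two remaining members with a ring on C1 are taken one at a time. C9-C1 has covered 15% of the way to its product bond order at the transition state of the 4-fluorophenyl member, and C6-C4 has covered 21% of the way to its product bond order. C9-C1 has covered 15% of the way to its product bond order at the transition state of the 2-pyridyl member, and C6-C4 has covered 19% of the way to its product bond order. The saturated carbon on C1 comes last. C9-C1 has covered 18% of the way to its product bond order at the transition state of the tert-butyl member, and C6-C4 has covered 22% of the way to its product bond order. C6-C4 and C9-C1 are about equally far along at the transition state of the tert-butyl member.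

The remaining quantity is charge, taken one reacting carbon at a time across the members. What does the carbon that bears the varied group carry? In rising order of the charge on C1 at the transition state: the trimethylsilyl member, -0.35 e; the 2-pyridyl member, -0.06 e, and the 4-fluorophenyl member, -0.06 e, and the 4-nitrophenyl member, -0.06 e, and the tert-butyl member, -0.06 e, about the same. Its neighbour C4 holds the hydrogen. In rising order of the charge on C4 at the transition state: the tert-butyl member, -0.27 e; the 4-fluorophenyl member, -0.24 e, and the 2-pyridyl member, -0.23 e, and the 4-nitrophenyl member, -0.22 e, and the trimethylsilyl member, -0.22 e, about the same. On the shared reactant, C6 is the methylene end that bonds to C4. In rising order of the charge on C6 at the transition state: the 2-pyridyl member, -0.28 e, and the 4-fluorophenyl member, -0.27 e, and the 4-nitrophenyl member, -0.27 e, about the same; the trimethylsilyl member, -0.24 e, and the tert-butyl member, -0.23 e, about the same. C9 is the carbon that bonds to C1. In rising order of the charge on C9 at the transition state: the tert-butyl member, 0.02 e, and the trimethylsilyl member, 0.03 e, about the same; the 4-fluorophenyl member, 0.07 e, and the 2-pyridyl member, 0.08 e, and the 4-nitrophenyl member, 0.08 e, about the same.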